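Look first at what sits around the reacting atoms. In `C[C:5]#[N+:8][CH2-:9]` the carbon C5 bears a methyl group and is triply bonded to N8, which carries the formal positive charge; next to it stands the methylene end C9 with the formal negative charge. In `CC(C)/[CH:6]=[CH:1]/[N+](=O)[O-]` the carbon C1 bears the nitro group and C6 bears the isopropyl group. Which bonds must be made? C5-C1 forms and C9-C6 forms, and the product `CC(C)[C@H:6]1[CH2:9][N:8]=[C:5](C)[C@@H:1]1[N+](=O)[O-]` is a five-membered ring.

What would you say without a computer? The forecaster reasoned that the negatively charged carbon of the three-atom partner is its nucleophilic end, and that it meets the most electrophilic carbon of the nitroalkene, but was probably mistaken about the nucleophilic end, which in a nitrile ylide is usually the nitrile carbon, here C5. It reasoned that a high-lying donor orbital paired with a low-lying acceptor orbital should leave only a small barrier. The isopropyl group was expected to add somewhat to it. For the reaction energy the forecaster argued that two pi bonds are traded for two sigma bonds and that the charge separation should vanish, with some lost conjugation expected to count against this.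

Now the convention: barriers are counted from the separated molecules; unless something else is named they are given in electronic energy, in the gas phase, at ωB97M-V/def2-TZVP//B3LYP-D3(BJ)/def2-SVP. For this saddle point the calculation finds a -1.3 kcal/mol barrier in electronic energy above the separated molecules at ωB97M-V/def2-TZVP//B3LYP-D3(BJ)/def2-SVP in the gas phase. On the height of the climb: the blind forecast of 5.0 kcal/mol for the barrier in electronic energy above the separated molecules at ωB97M-V/def2-TZVP//B3LYP-D3(BJ)/def2-SVP in the gas phase was 6.3 kcal/mol too high. The two sides of the equation are separated by a reaction energy of -78.9 kcal/mol in electronic energy between the separate, relaxed molecules of the two sides at ωB97M-V/def2-TZVP//B3LYP-D3(BJ)/def2-SVP in the gas phase. The blind forecast of -58.0 kcal/mol for the reaction energy in electronic energy between the separate, relaxed molecules of the two sides at ωB97M-V/def2-TZVP//B3LYP-D3(BJ)/def2-SVP in the gas phase was 20.9 kcal/mol too high.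

Is that the only barrier you can quote? Let us change the kind of energy. Zero-point energy is the vibrational energy that a molecule keeps even in its lowest vibrational state. Adding it yields a -0.1 kcal/mol barrier in electronic energy with zero-point energy above the separated molecules at ωB97M-V/def2-TZVP//B3LYP-D3(BJ)/def2-SVP in the gas phase. The next kind is a -0.6 kcal/mol barrier in enthalpy above the separated molecules at ωB97M-V/def2-TZVP//B3LYP-D3(BJ)/def2-SVP in the gas phase. Then comes a 12.6 kcal/mol barrier in free energy (harmonic, 1 atm) above the separated molecules at ωB97M-V/def2-TZVP//B3LYP-D3(BJ)/def2-SVP in the gas phase. With the low modes treated differently you get a 13.0 kcal/mol barrier in free energy (low modes after Grimme, 1 atm) above the separated molecules at ωB97M-V/def2-TZVP//B3LYP-D3(BJ)/def2-SVP in the gas phase, and at the other standard state an 11.1 kcal/mol barrier in free energy (low modes after Grimme, 1 M) above the separated molecules at ωB97M-V/def2-TZVP//B3LYP-D3(BJ)/def2-SVP in the gas phase.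

And from where do you count? The two partners form a complex on the way, and from it the same saddle point is a 4.8 kcal/mol barrier in electronic energy above the complex of the two partners at ωB97M-V/def2-TZVP//B3LYP-D3(BJ)/def2-SVP in the gas phase.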